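In `C[C@@H:4]1[CH:3]=[C:2](c2ncco2)[CH2:9][C:8](=O)[O:6]1>>C/[CH:4]=[CH:3]\[C:2](c1ncco1)=[CH2:9].O=[C:8]=[O:6]`, C9-C8 and C4-O6 have to break. The rest is a change of order: C9-C2 rises to a double bond, C3-C4 rises to a double bond, O6-C8 rises to a double bond, and C2-C3 drops to a single bond.

Read the drawn reactant closely. Its ring has six atoms, C2, C3, C4, O6, C8 and C9. C8 also carries a carbonyl oxygen, which leaves with it as the second oxygen of carbon dioxide. C4 bears the methyl group and C2 bears the five-membered ring with its nitrogen and oxygen. Neither group has a bond on the list of changes. As drawn, from left to right, this step is a retro-hetero-Diels-Alder loss of carbon dioxide from a 3,6-dihydro-2-pyranone to a diene.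

What has to be known before any number can be weighed? Where the structures came from: the saddle point and the minima on both sides were optimised at B3LYP-D3(BJ)/def2-SVP in the gas phase, and every other level is a single point on those geometries. A sceptic then has two questions. What does another level do to the barrier of this one saddle point? And how high is that barrier at each level? What follows is electronic energy at B3LYP-D3(BJ)/def2-SVP in the gas phase wherever nothing else is named, with each barrier counted from the reactant at its lowest located minimum.

Take the level that shares its basis set with the geometry's own level. What does it do to the barrier? Set against B3LYP-D3(BJ)/def2-SVP, ωB97X-D/def2-SVP//B3LYP-D3(BJ)/def2-SVP raises the barrier, counted from the reactant at its lowest located minimum, by 8.5 kcal/mol, both in electronic energy in the gas phase.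

The remaining level differs from that one in its basis set. What does this one do? Set against B3LYP-D3(BJ)/def2-SVP, ωB97X-D/6-311+G(d,p)//B3LYP-D3(BJ)/def2-SVP raises the barrier, counted from the reactant at its lowest located minimum, by 4.5 kcal/mol, both in electronic energy in the gas phase.

A shift leaves the height itself still to be asked for. How high does the saddle point stand at the geometry's own level? The calculation gives a barrier of 42.3 kcal/mol in electronic energy above the reactant at its lowest located minimum at B3LYP-D3(BJ)/def2-SVP in the gas phase. The same question goes next to the level with the same basis set. Here the step carries a barrier of 50.8 kcal/mol in electronic energy above the reactant at its lowest located minimum at ωB97X-D/def2-SVP//B3LYP-D3(BJ)/def2-SVP in the gas phase. One level remains. For that one the step shows a barrier of 46.8 kcal/mol in electronic energy above the reactant at its lowest located minimum at ωB97X-D/6-311+G(d,p)//B3LYP-D3(BJ)/def2-SVP in the gas phase.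

A barrier leaves open what separates the two ends of the step. What lies between the reactant and the diene with carbon dioxide, once these stand apart? Between them stands a 7.8 kcal/mol reaction energy in electronic energy between the separate, relaxed molecules of the two sides at B3LYP-D3(BJ)/def2-SVP in the gas phase. Asked again in the same order, the step shows an 11.0 kcal/mol reaction energy in electronic energy between the separate, relaxed molecules of the two sides at ωB97X-D/def2-SVP//B3LYP-D3(BJ)/def2-SVP in the gas phase. The same question closes with a 5.6 kcal/mol reaction energy in electronic energy between the separate, relaxed molecules of the two sides at ωB97X-D/6-311+G(d,p)//B3LYP-D3(BJ)/def2-SVP in the gas phase.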